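The reactant `CNC(=O)/[CH:7]=[CH:8]/[CH2:3][O:6][C:2](C)=[CH2:9]` carries a methyl group on C2, the carbon that bears O6 and the methylene end C9. On the other side of O6 stands the methylene carbon C3, joined to C8, and C7, the other carbon of that double bond, carries the methylamide group. Six atoms thus run in a chain from C9 through C2, O6, C3 and C8 to C7, and the two ends of that chain are the atoms that join. The step is `CNC(=O)/[CH:7]=[CH:8]/[CH2:3][O:6][C:2](C)=[CH2:9]>>CNC(=O)[C@@H:7]([CH2:9][C:2](C)=[O:6])[CH:8]=[CH2:3]`. C9-C7 forms and O6-C3 breaks. C2-O6 rises to a double bond and C3-C8 rises to a double bond, while C9-C2 drops to a single bond and C8-C7 drops to a single bond. The drawn product is `[CH2:3]=[CH:8][C@H:7]([CH2:9][C:2](C)=[O:6])C(=O)NC`, with a stereocentre at C7.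

Both paths make and break exactly these bonds and lead to that product. The reacting atoms form a ring of six atoms at the transition state on each path, and the paths go by the name of that ring's shape: boat and chair, both with the amide carbonyl group s-cis to the C8-C7 double bond.

The forecaster reasoned that geometry and not polarity would decide between the two shapes. The forecaster pictured the two fragments lying over one another in the boat. The methyl group on C2 would then eclipse C8, and the amide on C7 would be pushed close to the oxygen. That eclipsing should cost energy, and the two fragments should be staggered in the chair. The forecaster argued that nothing in this open chain would force the boat. The forecaster expected that the chair path would have the lower barrier, and it guessed a figure for the gap between the two barriers.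

What follows is electronic energy at ωB97M-V/def2-TZVP on geometries from B3LYP-D3(BJ)/def2-SVP in the gas phase wherever nothing else is named, with each barrier counted from the reactant at its lowest located minimum. The blind forecast that the chair path would have the lower barrier holds: the barrier in electronic energy above the reactant at its lowest located minimum at ωB97M-V/def2-TZVP//B3LYP-D3(BJ)/def2-SVP in the gas phase on the chair path, 32.5 kcal/mol, is lower than that on the boat path, 35.6 kcal/mol. As for the size of the gap, the blind forecast of 5.0 kcal/mol for the gap by which the chair path would lie below the other, both barriers taken in electronic energy above the reactant at its lowest located minimum at ωB97M-V/def2-TZVP//B3LYP-D3(BJ)/def2-SVP in the gas phase, came out 1.9 kcal/mol too large, which counts as a hit.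

For the two saddle points of this one reactant, the barrier in electronic energy above the reactant at its lowest located minimum at ωB97M-V/def2-TZVP//B3LYP-D3(BJ)/def2-SVP in the gas phase of the chair path lies 3.1 kcal/mol below that of the boat path. In the verdict of the calculation, the chair path is favoured over the boat path, of the paths computed.

To follow the reacting bonds at each transition state, by bond order is meant the Wiberg bond order in the IAO basis, by charge the IAO charge, at B3LYP-D3(BJ)/def2-SVP. Of the bond that forms and the bond that breaks, at the boat transition state, C9-C7 is less advanced than O6-C3. For the same pair of bonds on the second path, O6-C3 is further along than C9-C7 at the chair transition state. As to where each saddle point stands along its path, the transition state is central in both paths. Set side by side, the two paths are about the same in the share of its change in bond order that C9-C7 has made, the share of its change in bond order that O6-C3 has made, the charge on C9, the charge on O6, the charge on C3 and the charge on C7, all at the transition state.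

On the product side, the reaction energy in electronic energy between the separate, relaxed molecules of the two sides at ωB97M-V/def2-TZVP//B3LYP-D3(BJ)/def2-SVP in the gas phase on the boat path, -21.2 kcal/mol, and that on the chair path, -21.2 kcal/mol, are about the same. Taken at the level of the geometries, the barrier in electronic energy above the reactant at its lowest located minimum at B3LYP-D3(BJ)/def2-SVP in the gas phase on the boat path, 28.4 kcal/mol, is higher than that on the chair path, 26.4 kcal/mol.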